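`CO[C:7]1=[CH:5][CH:2]=[CH:1]C1.C[CH:4]=[O:9]`

Two bonds have to be made in this step: C1-C4 forms between a terminal carbon of the diene and the carbonyl carbon, and C7-O9 forms between the methoxy-bearing carbon and the carbonyl oxygen. No bond is broken outright. Within the diene, C1-C2 drops to a single bond and C5-C7 drops to a single bond, while C2-C5 rises to a double bond. In the aldehyde, C4-O9 drops to a single bond. The partners are the cyclic diene `CO[C:7]1=[CH:5][CH:2]=[CH:1]C1` and the aldehyde `C[CH:4]=[O:9]`, and the product is the bicyclic acetal `CO[C@@:7]12C[C@@H:1]([CH:2]=[CH:5]1)[C@@H:4](C)[O:9]2`, in which C7 carries two oxygen atoms.

At the saddle point the reacting atoms C1, C2, C5, C7, O9 and C4 form a ring of six atoms, and the approach is endo. The saddle point and the minima on both sides were optimised at B3LYP-D3(BJ)/def2-SVP in the gas phase; every other level treated below is a single point on those geometries.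

What remains open is a matter of numbers. How high is the barrier at the geometry's own level? What does each of the other levels give for the same saddle point? Which way, and by how much, does each of them differ from the starting value?

A convention is needed before any energy is quoted: barriers are counted from the separated molecules; unless something else is named they are given in electronic energy, in the gas phase, at B3LYP-D3(BJ)/def2-SVP. For the barrier itself, on the geometries optimised at B3LYP-D3(BJ)/def2-SVP, the saddle point's and those of the minima on both sides, the barrier in electronic energy above the separated molecules in the gas phase comes to 12.1 kcal/mol at B3LYP-D3(BJ)/def2-SVP, 15.7 kcal/mol at B3LYP-D3(BJ)/def2-TZVP, 15.3 kcal/mol at ωB97M-V/def2-TZVP and 16.3 kcal/mol at ωB97X-D/6-311+G(d,p).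

The reaction energies form a separate set, taken in the same order of levels. The geometry's own level yields a -10.2 kcal/mol reaction energy in electronic energy between the separate, relaxed molecules of the two sides at B3LYP-D3(BJ)/def2-SVP in the gas phase. The next entry is a -3.9 kcal/mol reaction energy in electronic energy between the separate, relaxed molecules of the two sides at B3LYP-D3(BJ)/def2-TZVP//B3LYP-D3(BJ)/def2-SVP in the gas phase. The third entry is a -13.4 kcal/mol reaction energy in electronic energy between the separate, relaxed molecules of the two sides at ωB97M-V/def2-TZVP//B3LYP-D3(BJ)/def2-SVP in the gas phase. The fourth is a -10.6 kcal/mol reaction energy in electronic energy between the separate, relaxed molecules of the two sides at ωB97X-D/6-311+G(d,p)//B3LYP-D3(BJ)/def2-SVP in the gas phase.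

There remain the shifts of the barrier against the geometry's own level, again level by level. Set against B3LYP-D3(BJ)/def2-SVP, B3LYP-D3(BJ)/def2-TZVP//B3LYP-D3(BJ)/def2-SVP raises the barrier, counted from the separated molecules, by 3.5 kcal/mol, both in electronic energy in the gas phase. For the second of the single-point levels, set against B3LYP-D3(BJ)/def2-SVP, ωB97M-V/def2-TZVP//B3LYP-D3(BJ)/def2-SVP raises the barrier, counted from the separated molecules, by 3.2 kcal/mol, both in electronic energy in the gas phase. These figures concern this one saddle point and these levels only, and nothing in them decides which level is to be trusted. For the remaining level, set against B3LYP-D3(BJ)/def2-SVP, ωB97X-D/6-311+G(d,p)//B3LYP-D3(BJ)/def2-SVP raises the barrier, counted from the separated molecules, by 4.1 kcal/mol, both in electronic energy in the gas phase.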